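`[CoH:6]<-1(<-[C-:3]#[O+])(<-[CH2:4]=[CH:5]1CO[C@H]1[C@H](O)[C@@H]([C@H](O1)CSc1[nH]ncn1)O)(<-[P:2](c1ccccc1)(c1ccccc1)c1ccccc1)<-[C-]#[O+]`

A: Both sides of the step keep the sugar ring, its hydroxyl groups, its thioether arm ending in a triazole, and the ether link from the ring to C5, and the step reads `[CoH:6]<-1(<-[C-:3]#[O+])(<-[CH2:4]=[CH:5]1CO[C@H]1[C@H](O)[C@@H]([C@H](O1)CSc1[nH]ncn1)O)(<-[P:2](c1ccccc1)(c1ccccc1)c1ccccc1)<-[C-]#[O+]>>[Co:6](<-[C-]#[O+])([CH2:4][CH2:5]CO[C@H]1[C@H](O)[C@H](O)[C@H](O1)CSc1ncn[nH]1)(<-[P:2](c1ccccc1)(c1ccccc1)c1ccccc1)<-[C-:3]#[O+]`.

B: As drawn, the step is an insertion of an alkene into a cobalt-hydrogen bond that gives the linear alkyl.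

A: What sits on the metal?

B: In the starting complex Co6 carries triphenylphosphine and two carbon monoxide ligands. H6 sits on Co6 as well, and the alkene holds Co6 side-on through C4 and C5. C5 carries the ether arm, and C4 is the bare end of the alkene.

A: Which method treats this step, and with which spin?

B: Both geometries and energies were obtained with OrbMol v2, a neural network potential; OrbMol v2 approximates ωB97M-V/def2-TZVPD, and a small network trained at this level on similar steps corrected geometries and energies alike. All three points were computed with paired spins, as a singlet.

A: How is the start arranged around H6?

B: At the start the alkene is already lined up with the bond from Co6 to H6. At the start P2 stands opposite H6 on Co6, and at the end it still stands opposite H6.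

A: Which bonds are in play?

B: C5-H6 forms while Co6-H6 and Co6-C5 turn into an agostic contact. The drawing omits it, but at the end H6 and C5 are still held by Co6, an agostic contact.

A: And the blind forecast?

B: The forecaster had the structures, the type of step, the method and a remark on the start, and no number. The forecaster judged the hydride loose and electron-rich, with the phosphine donating strongly and the carbonyls withdrawing enough density to ease the migration. It reasoned that little reorganisation was needed for H6 to slide onto C5 through a compact arrangement. It judged that the ether arm on C5 and the bulky phosphine each added a small cost, partly offset by relief of crowding, and it expected a low barrier. It reasoned that a carbon-hydrogen bond and a metal-carbon bond replacing a metal-hydrogen bond and the alkene pi bond made the step mildly downhill, with the new C5-H6 bond or a nearby sugar oxygen recovering much of what the metal lost. It expected a fairly early to central saddle point, with Co6-H6 stretched only modestly and C5-H6 still long.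

A: What did the calculation give for the energies?

B: Values are gas-phase electronic energy, counted from the first minimum. The step climbs over a barrier that comes to 3.1 kcal/mol. The barrier is that of a single initial conformer. On the barrier the forecaster offered 6.0 kcal/mol, which is 2.9 kcal/mol too high. The final form has a barrier of 2.0 kcal/mol for the way back. Counted from the start, the final form is 1.1 kcal/mol higher. The guess for the end minus the start, -3.0 kcal/mol, came out 4.1 kcal/mol too low. One barrier of the step, forward or back, is near the method's error. Zero-point energy is not part of the electronic energies, while a hydrogen moves in this step.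

A: Which lengths follow the moving hydrogen?

B: At the saddle point C5-H6 is 1.60 Å, after the step 1.22 Å. The forecast of 1.68 Å for C5-H6 at the saddle point came out 0.08 Å too long. Co6-H6 is 1.47 Å before the step, 1.49 Å in the transition state and 1.63 Å after the step. On Co6-H6 at the transition state the forecaster named 1.53 Å, which is 0.04 Å too long.

A: And the frame around it?

B: Co6-C5 is 2.18 Å before the step, 2.12 Å in the transition state and 2.15 Å after the step. C5-C4 passes from 1.37 Å before the step to 1.40 Å at the saddle and to 1.47 Å after the step. At the saddle point Co6-C4 is 2.07 Å, after the step 1.97 Å. Before the step Co6-P2 is 2.20 Å, at the transition state 2.17 Å, after the step 2.14 Å. Co6-C3 passes from 1.76 Å before the step to 1.78 Å in the transition state and to 1.82 Å after the step. The angle C4-Co6-H6 is 88° at the saddle.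

A: What lies outside this picture?

B: The remaining steps of the cycle were not calculated. Forms with the ligands rearranged were not computed. No other reactive group of the molecule was tried. The drawing fixed which carbon ends on cobalt, and the calculation did not choose it.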